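The bonds to be made in `[CH:1]#[N+:7][S-:5].CO[C@H](C)[CH:6]=[O:4]>>CO[C@H](C)[C@H:6]1[S:5][N:7]=[CH:1][O:4]1` are C1-O4 and S5-C6. The drawing marks no bond as broken outright: C1-N7 goes from a triple to a double bond, and O4-C6 drops to a single bond. The step drawn here, read from left to right, is a 1,3-dipolar cycloaddition of a nitrile sulfide to a carbonyl group. Partner A is `[CH:1]#[N+:7][S-:5]`, which bears C1, S5 and N7, and partner B is `CO[C@H](C)[CH:6]=[O:4]`, which bears O4 and C6. In partner A, N7 stands between C1 and S5, with a formal positive charge on N7 and a formal negative charge on S5. In partner B, C6 carries a hydrogen and is joined to a carbon that bears a methoxy group and a methyl group. Each end of partner A meets one end of the carbonyl group: C1 meets O4, and S5 meets C6. The product is a five-membered ring.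

How far apart are the reacting atoms at the saddle point, and which new bond has come further there? The optimised structure has 2.01 Å for C1-O4 and 2.56 Å for S5-C6 at the transition state. The finished ring has C1-O4 at 1.36 Å at the product end of the path and S5-C6 at 1.87 Å. The bond orders are of Wiberg's kind, in the IAO basis and the charges are IAO charges, at B3LYP-D3(BJ)/def2-SVP. The bond order of S5-C6 at the transition state, 0.35, is larger than that of C1-O4, 0.28. Measured against the product, C1-O4 has covered 26% of the way to its product bond order at the transition state, and S5-C6 has covered 35% of the way to its product bond order. The two multiple bonds of the drawing stand at C1-N7 with a bond order of 2.31 and O4-C6 with a bond order of 1.57. Where between reactant and product does this structure lie? The transition state is early, and the path has a single stage.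

Which partner gives electrons, and which pairing of frontier orbitals has the narrower gap? The gap from the HOMO of partner B to the LUMO of partner A at B3LYP-D3(BJ)/def2-SVP, 6.4 eV, is larger than the gap from the HOMO of partner A to the LUMO of partner B at B3LYP-D3(BJ)/def2-SVP, 5.3 eV. Charge moves in the same direction: partner A has given up 0.13 e of charge at the transition state, and partner B has taken up 0.13 e of charge at the transition state.

The remaining questions concern energies. Unless something else is named, an energy here is an enthalpy at ωB97M-V/def2-TZVP on geometries from B3LYP-D3(BJ)/def2-SVP in the gas phase, and a barrier is counted from the separated molecules. What does it cost to bend each partner into shape? The electronic distortion energy of partner B at B3LYP-D3(BJ)/def2-SVP in the gas phase, 5.1 kcal/mol, is smaller than that of partner A, 17.1 kcal/mol. The calculation finds an electronic interaction energy of -20.9 kcal/mol between the two distorted partners at the transition state at B3LYP-D3(BJ)/def2-SVP in the gas phase. How high is the climb to the saddle point? The computed answer is a 4.8 kcal/mol barrier in enthalpy above the separated molecules at ωB97M-V/def2-TZVP//B3LYP-D3(BJ)/def2-SVP in the gas phase. Where does the step end? The ring closure comes out with a reaction energy in enthalpy between the separate, relaxed molecules of the two sides at ωB97M-V/def2-TZVP//B3LYP-D3(BJ)/def2-SVP in the gas phase that comes to -40.5 kcal/mol.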